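How high is the barrier for this step, and how far does the number differ from one level of theory to another?

Let us begin with the bonds that have to be made and broken, and read them off the reaction as drawn: `[CH2:2]=[N+:1]=[N-:8].CC(C)(C)[C:6](C1CC1)=[S:4]>>CC(C)(C)[C@@:6]1(C2CC2)[N:8]=[N:1][CH2:2][S:4]1`. Two bonds form, C2-S4 and N8-C6. In the one molecule, C2 is joined to N1 and N1 to N8; in the other, S4 is joined to C6, and C6 carries a tert-butyl group and a cyclopropyl ring. C2-N1 drops to a single bond, and S4-C6 drops to a single bond as well. The product holds C6, N8, N1, C2 and S4 in one ring of five atoms. At the saddle point, the reacting atoms form a ring of five atoms.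

The step drawn here, read from left to right, is a 1,3-dipolar cycloaddition of a diazo compound to a thiocarbonyl group.

The geometries come from one level, B3LYP-D3(BJ)/def2-SVP: the saddle point and the minima on both sides were optimised there, and every other level named below is a single point on those geometries. What does each other level do to the barrier, and in which direction? How high is the barrier at each level? What reaction energy does each level give? One convention before any energy: the setting, unless another is named: electronic energy, B3LYP-D3(BJ)/def2-SVP, the gas phase, with a barrier measured from the separated molecules.

The shifts come before the barriers themselves, each counted from the geometry's own level. Two levels share a basis set of their own, and they stand at the head. Take them one at a time. Set against B3LYP-D3(BJ)/def2-SVP, B3LYP/6-31G(d)//B3LYP-D3(BJ)/def2-SVP raises the barrier, counted from the separated molecules, by 8.1 kcal/mol; both barriers are in electronic energy in the gas phase. Its companion on the same basis set comes next: set against B3LYP-D3(BJ)/def2-SVP, B3LYP-D3(BJ)/6-31G(d)//B3LYP-D3(BJ)/def2-SVP moves the barrier, counted from the separated molecules, by 0.3 kcal/mol: the two values count as about the same; both barriers are in electronic energy in the gas phase. A different functional on the geometry's own basis set is the following case: set against B3LYP-D3(BJ)/def2-SVP, PBE0-D3(BJ)/def2-SVP//B3LYP-D3(BJ)/def2-SVP lowers the barrier, counted from the separated molecules, by 1.1 kcal/mol; both barriers are in electronic energy in the gas phase. The remaining two levels differ from the geometry's own in functional and basis set alike. Of these, set against B3LYP-D3(BJ)/def2-SVP, ωB97M-V/def2-TZVP//B3LYP-D3(BJ)/def2-SVP raises the barrier, counted from the separated molecules, by 3.7 kcal/mol; both barriers are in electronic energy in the gas phase. The other one completes the shifts: set against B3LYP-D3(BJ)/def2-SVP, ωB97X-D/6-311+G(d,p)//B3LYP-D3(BJ)/def2-SVP raises the barrier, counted from the separated molecules, by 4.6 kcal/mol; both barriers are in electronic energy in the gas phase.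

With the direction and size of each shift in hand, the barriers themselves can stand in one line, the geometry's own level at the head and the others in the same order. In the calculation, with the saddle point and the minima on both sides kept as optimised at B3LYP-D3(BJ)/def2-SVP, the barrier in electronic energy above the separated molecules in the gas phase comes to 4.0 kcal/mol at B3LYP-D3(BJ)/def2-SVP, 12.1 kcal/mol at B3LYP/6-31G(d), 3.7 kcal/mol at B3LYP-D3(BJ)/6-31G(d), 2.9 kcal/mol at PBE0-D3(BJ)/def2-SVP, 7.7 kcal/mol at ωB97M-V/def2-TZVP and 8.6 kcal/mol at ωB97X-D/6-311+G(d,p).

Now the reaction energies, in that same order of levels. The geometry's own level assigns the step a reaction energy that comes to -28.0 kcal/mol in electronic energy between the separate, relaxed molecules of the two sides at B3LYP-D3(BJ)/def2-SVP in the gas phase. The two levels that share a basis set give a reaction energy that comes to -21.7 kcal/mol in electronic energy between the separate, relaxed molecules of the two sides at B3LYP/6-31G(d)//B3LYP-D3(BJ)/def2-SVP in the gas phase and a reaction energy that comes to -30.3 kcal/mol in electronic energy between the separate, relaxed molecules of the two sides at B3LYP-D3(BJ)/6-31G(d)//B3LYP-D3(BJ)/def2-SVP in the gas phase. The different functional on the geometry's own basis set gives a reaction energy that comes to -35.6 kcal/mol in electronic energy between the separate, relaxed molecules of the two sides at PBE0-D3(BJ)/def2-SVP//B3LYP-D3(BJ)/def2-SVP in the gas phase. The remaining pair closes the series with a reaction energy that comes to -33.2 kcal/mol in electronic energy between the separate, relaxed molecules of the two sides at ωB97M-V/def2-TZVP//B3LYP-D3(BJ)/def2-SVP in the gas phase and a reaction energy that comes to -31.9 kcal/mol in electronic energy between the separate, relaxed molecules of the two sides at ωB97X-D/6-311+G(d,p)//B3LYP-D3(BJ)/def2-SVP in the gas phase.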